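`[CH:1]#[N+:4][CH2-:7].c1coc([C:3]#[CH:9])c1`

The job is to make two new carbon-carbon bonds, C1-C3 and C7-C9, in the reaction `[CH:1]#[N+:4][CH2-:7].c1coc([C:3]#[CH:9])c1>>c1coc([C:3]2=[CH:9][CH2:7][N:4]=[CH:1]2)c1`. As drawn, nothing has to be cut outright: no bond in either partner disappears. C3-C9, the triple bond of `[CH:9]#[C:3]c1ccco1`, drops to a double bond, and so does the C1-N4 triple bond of the other partner. Reading the labels, C3 is the alkyne carbon that carries the furan ring and C9 is the alkyne carbon that carries one hydrogen. In `[CH:1]#[N+:4][CH2-:7]` the chain runs C1, N4, C7: C1 carries one hydrogen, N4 carries the positive charge, and C7 is the methylene end with the negative charge. So C1 has to reach the carbon that holds the furan ring, and C7 has to reach the terminal carbon of the alkyne.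

As drawn, from left to right, this step is a 1,3-dipolar cycloaddition of a nitrile ylide to an alkyne.

Drawn out, the product holds a new five-membered ring with the furan ring as a substituent on it, and that new ring has one carbon-nitrogen double bond and one carbon-carbon double bond. For anyone planning this, the structures leave several things open, and the calculation has to answer them.

Two conventions come in here: barriers are counted from the complex of the two partners; unless something else is named they are given in electronic energy, in the gas phase, at B3LYP-D3(BJ)/def2-SVP. The bond orders are of Wiberg's kind, in the IAO basis.

Where does the transition state lie? 28% of the stretch of the path in which the bonds change lies before the transition state. The atoms to look at are C1 and C3, and C7 and C9: once 28% of the stretch of the path in which the bonds change lies behind, the electronic energy at B3LYP-D3(BJ)/def2-SVP in the gas phase has come to 9.6 kcal/mol above the complex of the two partners; C1-C3 measures 2.47 Å (bond order 0.18), C7-C9 measures 2.53 Å (0.20). How high is the climb for the two partners? The climb comes out as a 9.6 kcal/mol barrier in electronic energy above the complex of the two partners at B3LYP-D3(BJ)/def2-SVP in the gas phase, and beside it stands a 10.7 kcal/mol barrier in electronic energy above the complex of the two partners at ωB97M-V/def2-TZVP//B3LYP-D3(BJ)/def2-SVP in the gas phase. How far have the two forming bonds come on the scale of bond order? Early or late is judged here by the bond orders: on average the two forming bonds have come 18% of their way at the transition state (early under 40%, late over 60%), which makes it early; the place on the way, in per cent of the stretch, is a second measure.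

The bonds to compare are C1-C3 and C7-C9. Do they change together or one after the other? Along the path C7-C9 and C1-C3 change together. Along the path the bonds change in one stage. At what place in the stretch is each of them half changed? C1-C3 is half changed at 54% of the stretch of the path in which the bonds change, and C7-C9 is half changed at 50% of that stretch.

Back to C1-C3 and C7-C9: once 100% of the stretch of the path in which the bonds change lies behind, the electronic energy at B3LYP-D3(BJ)/def2-SVP in the gas phase has come to 76.4 kcal/mol below the complex of the two partners; C1-C3 measures 1.58 Å (bond order 1.01), C7-C9 measures 1.62 Å (0.99). At 100% of that stretch the path is not yet at its end: the energy there lies 13.2 kcal/mol above the minimum at the product end of the path. For the step the calculation gives a -89.6 kcal/mol reaction energy in electronic energy between the minima at the two ends of the path at B3LYP-D3(BJ)/def2-SVP in the gas phase.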